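`CNC(=O)[C@H:3]([CH:7]=[CH2:4])[O:1][C:2](N(C)C)=[CH2:6]`

Substituents stand directly on the reacting atoms of this molecule. C3 bears the methylamide group, a hydrogen and the vinyl unit of C7 and C4, and it is tied through O1 to C2. C2 in turn bears the dimethylamino group and the methylene end C6, so a chain of six atoms runs from C6 through C2, O1, C3 and C7 to C4. The step as drawn is `CNC(=O)[C@H:3]([CH:7]=[CH2:4])[O:1][C:2](N(C)C)=[CH2:6]>>CNC(=O)/[CH:3]=[CH:7]/[CH2:4][CH2:6][C:2](N(C)C)=[O:1]`. The step drawn here, read from left to right, is a Claisen-type [3,3]-sigmatropic rearrangement of an allyl vinyl or allyl aryl ether, sulfide or amine.

Along this step, C6-C4 forms and O1-C3 breaks. C2-O1 rises to a double bond and C3-C7 rises to a double bond, while C6-C2 drops to a single bond and C7-C4 drops to a single bond. The product therefore carries a dimethylamide group at C2, and the methylamide group now stands on the alkene at C3. The reactant has a stereocentre at C3; the product has none. In the calculation, the reacting atoms form a ring of six atoms at the saddle point, in the chair shape.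

How high does that saddle point stand above the reactant? What becomes of its height on the way from the bare electronic energy to zero-point energy, enthalpy and free energy? Do the treatment of low modes and the standard state move it?

A number needs a convention: energies are given in electronic energy at ωB97M-V/def2-TZVP//B3LYP-D3(BJ)/def2-SVP in the gas phase, unless something else is named, and a barrier is counted from the reactant at its lowest located minimum. On this basis, the rearrangement has a barrier in electronic energy above the reactant at its lowest located minimum at ωB97M-V/def2-TZVP//B3LYP-D3(BJ)/def2-SVP in the gas phase that comes to 24.7 kcal/mol. Zero-point energy enters next, and the step then shows a barrier in electronic energy with zero-point energy above the reactant at its lowest located minimum at ωB97M-V/def2-TZVP//B3LYP-D3(BJ)/def2-SVP in the gas phase that comes to 23.6 kcal/mol. The enthalpy brings a barrier in enthalpy above the reactant at its lowest located minimum at ωB97M-V/def2-TZVP//B3LYP-D3(BJ)/def2-SVP in the gas phase that comes to 23.2 kcal/mol. For the free energy, the calculation arrives at a barrier in free energy (harmonic, 1 atm) above the reactant at its lowest located minimum at ωB97M-V/def2-TZVP//B3LYP-D3(BJ)/def2-SVP in the gas phase that comes to 24.8 kcal/mol. Read as a shift, going from electronic energy to free energy (harmonic, 1 atm) at B3LYP-D3(BJ)/def2-SVP in the gas phase moves the barrier, counted from the reactant at its lowest located minimum, by 0.1 kcal/mol, which counts as about the same. A change in the treatment of low modes leads to a barrier in free energy (low modes after Grimme, 1 atm) above the reactant at its lowest located minimum at ωB97M-V/def2-TZVP//B3LYP-D3(BJ)/def2-SVP in the gas phase that comes to 24.2 kcal/mol.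

The standard state is the reference at which a free energy is quoted: a fixed concentration for a dissolved species, a fixed pressure for a gas. The concentration reference brings a barrier in free energy (harmonic, 1 M) above the reactant at its lowest located minimum at ωB97M-V/def2-TZVP//B3LYP-D3(BJ)/def2-SVP in the gas phase that comes to 24.8 kcal/mol. Its counterpart for the other treatment of low modes is a barrier in free energy (low modes after Grimme, 1 M) above the reactant at its lowest located minimum at ωB97M-V/def2-TZVP//B3LYP-D3(BJ)/def2-SVP in the gas phase that comes to 24.2 kcal/mol.

The step ends with a -35.7 kcal/mol reaction energy in electronic energy between the minima at the two ends of the path at B3LYP-D3(BJ)/def2-SVP in the gas phase. The path shows a -35.1 kcal/mol reaction energy in electronic energy between the minima at the two ends of the path at ωB97M-V/def2-TZVP//B3LYP-D3(BJ)/def2-SVP in the gas phase.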